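Student: What happens to the atoms in this step, and how much does its barrier depend on the kind of calculation?

Tutor: Begin with what is drawn: `[H]/N=[C:3](\[CH3:9])[C:7](C)(N)[C:4](=O)O>>C[C:7](N)=[C:3]=N.O=[C:4](O)[CH3:9]`. The steps of its class are taken from two public data sets and computed anew: those in which the same pattern of bonds between the same elements forms, breaks and changes in order.

Take the reactant group by group. It is an amino acid whose carbon C7 carries four groups: a methyl group, an amino group, the carboxylic acid carbon C4 and the imine carbon C3. C3 has three neighbours: C7, the methyl carbon C9 and a nitrogen joined to it by a double bond, and that nitrogen bears one hydrogen. C4 carries a carbonyl oxygen and a hydroxyl group. The atoms C9, C3, C7 and C4 make an open chain as drawn, with C9 and C4 at its two ends.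

Now compare the two sides of the arrow. One bond forms and two bonds break. C9-C4 is the new bond, joining the two ends of that chain. C7-C4 breaks, and C9-C3 breaks. C7-C3 rises to a double bond. At the saddle point, the reacting atoms C3, C4, C7 and C9 form a ring of four atoms. The amino group and the methyl group on C7 take no part in these changes, and neither do the imine nitrogen with its hydrogen or the oxygens on C4.

One molecule becomes two. One product is acetic acid, in which C4 now bears the methyl group C9. The other is a ketenimine, in which C3 now bears two double bonds, one to C7 and one to nitrogen.

Gas phase, electronic energies, barriers from the minimum at the reactant end of the path; the geometries come from B3LYP-D3(BJ)/def2-SVP. +0.4 kcal/mol: by so much this step's barrier moves from M06-2X/def2-TZVP, 96.3 kcal/mol, to ωB97M-V/def2-TZVP, 96.7 kcal/mol. That move has a median of +0.6 kcal/mol in its class (413 steps computed alike) and runs from -0.9 kcal/mol to +1.7 kcal/mol in eight of ten: this step lies inside that span. For a next step of this class computed alike: add the class's median to the barrier at M06-2X/def2-TZVP and allow for 1.5 kcal/mol: in eight of ten or more of these steps the sum lay that near the barrier at ωB97M-V/def2-TZVP. On this step itself 96.3 kcal/mol with the median added gives 96.9 kcal/mol, 0.2 kcal/mol from the 96.7 kcal/mol at ωB97M-V/def2-TZVP: within that allowance; taken as it is, the barrier at M06-2X/def2-TZVP misses that at ωB97M-V/def2-TZVP by 0.4 kcal/mol; this step is itself among the 413 steps counted.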